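The forecaster of this step could see the structures, the bonds that change, the level, the medium and the question asked. It could see no number of the calculation: no energy, no distance, no bond order. The reaction as drawn is `COC[NH2+:5][BH3-:8].C/[N:9]=[CH:3]/c1ccco1>>COC[NH:5][BH2:8].C[NH:9][CH2:3]c1ccco1`. As drawn, from left to right, this step is a transfer of two hydrogens from an amine borane to an imine. Partner A is `[BH3-:8][NH2+:5]COC`, which bears H5, N5, H8 and B8, and partner B is `C/[N:9]=[CH:3]/c1ccco1`, which bears C3 and N9. Partner A carries H5 on N5 and H8 on B8, with N5 and B8 directly bonded, and N5 also bears a methoxymethyl group. Partner B has a double bond between C3 and N9, a furan ring on C3 and a methyl group on N9. As drawn, H5-N5 and B8-H8 break, H5-N9 and H8-C3 form, and C3-N9 drops to a single bond.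

The forecaster pictured both hydrogens moving in one cyclic arrangement. It reasoned that C3 would take H8 as a hydride, as the electrophilic end of the double bond. The forecaster reasoned that hydride delivery would raise the charge on N9 and that this charge would pull the proton H5 across. The forecaster thought that the furan ring would delocalize the developing charge, and that this would make C3 a poorer hydride acceptor than an aliphatic imine carbon, but it mistook the cause: conjugation with the ring stabilizes the starting imine, not a negative charge on N9. It expected a barrier above that of a simple aliphatic imine once the cost of bringing two molecules together was counted. The forecaster judged that breaking the boron-hydrogen bond would be the charge-generating event that drives the rest. The boron-hydrogen bond should therefore be stretched at the transition state, and the forming bond between H5 and N9 should still be long. Both transfers should be roughly half complete, which would make the transition state central.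

The energetic account can now open. The setting, unless another is named: free energy (low modes after Grimme, 1 M), ωB97M-V/def2-TZVP//B3LYP-D3(BJ)/def2-SVP, the gas phase, with a barrier measured from the separated molecules. Reshaping the partners is where the electronic account starts, and the electronic distortion energy of partner A at B3LYP-D3(BJ)/def2-SVP in the gas phase, 45.3 kcal/mol, is larger than that of partner B, 7.6 kcal/mol. The 45.3 kcal/mol of electronic energy to distort partner A, the 7.6 kcal/mol of electronic energy to distort partner B and the electronic interaction energy of -45.2 kcal/mol between them add up to the barrier of 7.7 kcal/mol in electronic energy above the separated molecules at B3LYP-D3(BJ)/def2-SVP in the gas phase. On the orbital side, the gap from the HOMO of partner A to the LUMO of partner B at B3LYP-D3(BJ)/def2-SVP, 6.2 eV, is smaller than the gap from the HOMO of partner B to the LUMO of partner A at B3LYP-D3(BJ)/def2-SVP, 6.6 eV. For the step as a whole, the calculation places a -23.7 kcal/mol reaction energy in free energy (low modes after Grimme, 1 M) between the separate, relaxed molecules of the two sides at ωB97M-V/def2-TZVP//B3LYP-D3(BJ)/def2-SVP in the gas phase. Next comes the free-energy barrier across the levels. On the geometries optimised at B3LYP-D3(BJ)/def2-SVP, the saddle point's and those of the minima on both sides, the barrier in free energy (low modes after Grimme, 1 M) above the separated molecules in the gas phase comes to 17.3 kcal/mol at B3LYP-D3(BJ)/def2-SVP, 22.9 kcal/mol at M06-2X/6-31G(d), 24.6 kcal/mol at M06-2X/def2-TZVP, 23.2 kcal/mol at ωB97X-D/6-311+G(d,p) and 25.5 kcal/mol at ωB97M-V/def2-TZVP. The blind forecast of 24.0 kcal/mol for the barrier in free energy (low modes after Grimme, 1 M) above the separated molecules at ωB97M-V/def2-TZVP//B3LYP-D3(BJ)/def2-SVP in the gas phase lies 1.5 kcal/mol under the calculated value and counts as a hit.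

The geometry along the path is the next question. For the forming bond on the imine nitrogen, the optimised structures have H5-N9 measuring 1.02 Å at the product end of the path and H5-N9 measuring 1.19 Å at the transition state. The forecast of 1.45 Å for H5-N9 is 0.26 Å longer than the calculated value. For the breaking bond on boron, the path shows B8-H8 measuring 1.23 Å at the reactant end of the path and B8-H8 measuring 1.31 Å at the transition state. The forecast of 1.38 Å for B8-H8 is 0.07 Å longer than the calculated value and counts as a hit. The bond that H8 forms to the imine carbon appears with H8-C3 measuring 1.12 Å at the product end of the path and H8-C3 measuring 1.79 Å at the transition state. The bond that H5 leaves appears with H5-N5 measuring 1.04 Å at the reactant end of the path and H5-N5 measuring 1.40 Å at the transition state.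

By bond order is meant the Wiberg bond order in the IAO basis, by charge the IAO charge, at B3LYP-D3(BJ)/def2-SVP. What do the four bonds look like on that measure at the saddle point? The bond order of H5-N9 at the transition state, 0.55, is larger than that of H8-C3, 0.19, and the bond order of H5-N5 at the transition state, 0.35, is smaller than that of B8-H8, 0.72. For the hydrogen that starts on nitrogen, H5-N9 stands at 56% of its change in bond order at the transition state, and H5-N5 stands at 57% of its change in bond order. For the hydrogen that starts on boron, H8-C3 stands at 21% of its change in bond order, and B8-H8 stands at 27% of its change in bond order. The guess that breaking the boron-hydrogen bond would drive the rest does not hold on this measure: the proton transfer is well ahead of the hydride transfer. On average the four forming and breaking bonds stand at 40% of their change in bond order. Along the path the bonds change in one stage. The blind forecast that the transition state would be central does not hold: the transition state is early.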